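Let me take this one structure at a time. I begin with `N=C=NC(=O)CO`, and with labels it is `N=[C:3]=[N:2][C:7](=[O:9])[CH2:1]O`. I read it from left to right. A terminal nitrogen with one hydrogen is double-bonded to C3. C3 is double-bonded to N2. That makes a cumulated unit of nitrogen, carbon and nitrogen. N2 carries an acyl group: it is single-bonded to the carbonyl carbon C7, and C7 is double-bonded to O9. The remaining bond of C7 holds the methylene carbon C1. C1 bears a hydroxyl group. There is no ring and no formal charge in the drawing.

Our convention, and no finding, settles which of several like atoms carries a label into the next step; apart from that an atom keeps its label through the whole chain. From the first structure to the last, by the labels: C1-N2 is there at the end and was not at the start; C1-C7 and N2-C7 were there at the start and are not at the end; C1-C3 forms and breaks again on the way.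

That leaves my questions. What does each of the two steps change? What molecule stands between them? How high is each barrier, and where is the highest point of this road?

The first step. On its bond changes: in step 1 C1-C3 forms and C1-C7 breaks. I read that off the drawings. In the reactant the hydroxymethyl group is bonded to the carbonyl carbon; in the product it is bonded to the carbon between the two nitrogens. The product is `[H]/N=C(\CO)N=C=O`, with labels `[H]/N=[C:3](/[N:2]=[C:7]=[O:9])[CH2:1]O`. What do I see in it? C3 now has three neighbours: the imine nitrogen, N2 and C1. C3-N2 drops to a single bond. N2-C7 rises to a double bond. C7 has two neighbours in the product, N2 and O9, each held by a double bond: an isocyanate group. The terminal nitrogen has its hydrogen and its double bond to C3 on both sides. The reacting atoms are C1, C7, N2 and C3, and at the saddle point they form a ring of four atoms.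

Now I need energies. At B3LYP-D3/TZVP in the gas phase, all energies are electronic energies, without zero-point or thermal corrections; a barrier counts from the side before its step, each molecule optimised on its own. The energies are the RGD1 data set's own, at B3LYP-D3/TZVP; the set tied each saddle point to its reaction by a trained classifier and reports no path followed from any of them at a DFT level; bond orders and charges are ours, at B3LYP-D3(BJ)/def2-SVP on its geometries. The data set lists step 1 in the opposite direction: there the side told here as the reactant is listed as the product, and the barrier told here is counted from the data set's own energies of the saddle point and of that side.

How high is the climb? The calculation finds a barrier of 65.2 kcal/mol for step 1. Beside it stands a reaction energy of -9.1 kcal/mol for step 1.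

What does the saddle point look like? For the words I am about to use: the charges are IAO charges and the bond orders are of Wiberg's kind, in the IAO basis, at B3LYP-D3(BJ)/def2-SVP on the data set's geometries. The two contacts of C1 show lengths of 2.10 Å for C1-C7 and 2.19 Å for C1-C3 at the saddle point of step 1. In bond order I have C1-C7 with a bond order of 0.35 and C1-C3 with a bond order of 0.30. At N2 the optimised structure has C3-N2 with a bond order of 1.25 and N2-C7 with a bond order of 1.39. Good. I commit to that picture and turn to the next molecule.

The second step. I take `[H]/N=[C:3](\[CH2:1]O)[N:2]=[C:7]=[O:9]` as the reactant. Here in step 2 C1-N2 forms and N2-C7 and C1-C3 break. I follow C1 by its label from the step before. In this reactant C1 is bonded to C3; in the products it is bonded to N2. C7 is bonded to N2 and O9 in the reactant and has only O9 in the products. Two molecules result. One is `[C-]#[O+]`, with labels `[O+:9]#[C-:7]`: carbon monoxide, drawn with a triple bond, a formal negative charge on C7 and a formal positive charge on O9. The other is `N=C=NCO`, with labels `N=[C:3]=[N:2][CH2:1]O`. I read it atom by atom. The terminal nitrogen is double-bonded to C3. C3-N2 rises to a double bond. This product has a cumulated unit of nitrogen, carbon and nitrogen, and N2 carries the hydroxymethyl group at C1. There is no carbonyl group in it.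

How high is this one? For this climb the computed result is a barrier of 85.2 kcal/mol for step 2. The two sides differ by a reaction energy of 21.3 kcal/mol for step 2. The way back shows a reverse barrier of 64.0 kcal/mol for step 2.

At the saddle point I look at three contacts, with lengths of 2.11 Å for C1-N2 and 1.91 Å for N2-C7 and 1.81 Å for C1-C3 at the saddle point of step 2. Their bond orders: C1-N2 with a bond order of 0.24, N2-C7 with a bond order of 0.49 and C1-C3 with a bond order of 0.52. The two bonds that change in order alone show C7-O9 with a bond order of 2.38 and C3-N2 with a bond order of 1.60.

The last side is reached. Now the road as a whole.

We have joined these steps, which the data set holds as separate entries: one entry's product is the next entry's reactant, and its energies in the two entries agree within 0.05 kcal/mol. The numbers do not say that a molecule would take this road.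

I place the points on one scale. I find the saddle point of step 1 lying 65.2 kcal/mol above the starting molecule. Then comes the product of step 1 lying 9.1 kcal/mol below the starting molecule. Standing at that product, which way is higher? The way on from the product of step 1, 85.2 kcal/mol to get over step 2's saddle point, is higher than the way back, 74.3 kcal/mol to get over step 1's. On the steps: the largest barrier, 85.2 kcal/mol, is step 2's, and no rise to a later saddle point is larger: judged by electronic energy, step 2 is the slowest step of this chain. On the top: no point of this chain lies higher than the saddle point of step 2, 76.1 kcal/mol above the starting molecule. The bookkeeping: step 2's barrier, 85.2 kcal/mol, is counted from the product of step 1, which lies 9.1 kcal/mol below the starting molecule: so the saddle point of step 2 lies 76.1 kcal/mol above the starting molecule. And the close: this chain ends 12.2 kcal/mol above the starting molecule.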